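`C[N-:4][N+:3]#[C:1]c1cccc(F)c1.N#CC[N:2]=[CH2:6]`

Both reactions start from the same molecule, `C[N-:4][N+:3]#[C:1]c1cccc(F)c1`. In it C1 carries a fluorophenyl ring, N3 stands between C1 and N4, and N4 carries a methyl group. As drawn, N3 bears the positive charge and N4 the negative one. Each partner has a double bond between N2 and C6, with C6 as a methylene end.

The cyanomethyl member is drawn as `C[N-:4][N+:3]#[C:1]c1cccc(F)c1.N#CC[N:2]=[CH2:6]>>C[N:4]1[N:3]=[C:1](c2cccc(F)c2)[N:2](CC#N)[CH2:6]1`. The trifluoromethyl member is drawn as `C[N-:4][N+:3]#[C:1]c1cccc(F)c1.FC(F)(F)[N:2]=[CH2:6]>>C[N:4]1[N:3]=[C:1](c2cccc(F)c2)[N:2](C(F)(F)F)[CH2:6]1`. In each reaction two bonds form, C1-N2 and N4-C6, and a ring of five atoms closes. N2-C6 drops to a single bond, and C1-N3 drops from a triple to a double bond.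

The one change is the group on N2, cyanomethyl in one reaction and trifluoromethyl in the other. That group stands directly on an atom that gains a bond, and C6, the other reacting atom of the partner, is its neighbour's neighbour. What does this exchange do to the barrier? And at the transition state, does the new bond at N2 differ between the two members, the new bond at C6, or both?

Energies come under one convention here: energies are given in electronic energy at ωB97M-V/def2-TZVP//B3LYP-D3(BJ)/def2-SVP in the gas phase and a barrier is counted from the separated molecules, unless something else is named. For the exchange of the group on N2, going from the cyanomethyl member to the trifluoromethyl member lowers the barrier in electronic energy above the separated molecules at ωB97M-V/def2-TZVP//B3LYP-D3(BJ)/def2-SVP in the gas phase by 3.8 kcal/mol, from 0.5 kcal/mol to -3.3 kcal/mol.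

The two transition states come next, and for them bond orders are Wiberg bond orders in the IAO basis, at B3LYP-D3(BJ)/def2-SVP. As a general placing on the path, the transition state is early in both members.

The bond at the nitrogen that carries the changed group is the one to inspect now. How long is C1-N2 in each structure? In the optimised geometries, C1-N2 at the transition state of the trifluoromethyl member, 2.39 Å, is longer than that bond at the transition state of the cyanomethyl member, 2.22 Å. How far has its bond order moved? On that count, the share of its change in bond order that C1-N2 has made at the transition state of the cyanomethyl member, 21%, and that at the transition state of the trifluoromethyl member, 16%, are about the same.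

Then comes N4-C6, the bond that closes at the methylene end of the partner. For its length, the calculation finds that N4-C6 at the transition state of the trifluoromethyl member, 2.15 Å, is shorter than that bond at the transition state of the cyanomethyl member, 2.34 Å. For its bond order, the share of its change in bond order that N4-C6 has made at the transition state of the trifluoromethyl member, 29%, is larger than that at the transition state of the cyanomethyl member, 22%.

Each member can also be read on its own. Within the cyanomethyl structure, N4-C6 at the transition state of the cyanomethyl member, 2.34 Å, is longer than C1-N2, 2.22 Å. On bond order in that structure, N4-C6 and C1-N2 are about equally far along at the transition state of the cyanomethyl member. Within the other structure, C1-N2 at the transition state of the trifluoromethyl member, 2.39 Å, is longer than N4-C6, 2.15 Å.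

Where does the step end? Computed between the two sides, the reaction energy in electronic energy between the separate, relaxed molecules of the two sides at ωB97M-V/def2-TZVP//B3LYP-D3(BJ)/def2-SVP in the gas phase for the cyanomethyl member, -65.9 kcal/mol, and that for the trifluoromethyl member, -65.3 kcal/mol, are about the same.

A second reading of the two barriers comes from the method that supplied the geometries: the barrier in electronic energy above the separated molecules at B3LYP-D3(BJ)/def2-SVP in the gas phase for the trifluoromethyl member, -7.2 kcal/mol, is lower than that for the cyanomethyl member, -4.9 kcal/mol.

And the barrier and the N4-C6 distance at the transition state?

In this pair the lower barrier in electronic energy above the separated molecules at ωB97M-V/def2-TZVP//B3LYP-D3(BJ)/def2-SVP in the gas phase goes with the shorter N4-C6 distance at the transition state.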